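Which groups sit on the reacting atoms? The step is drawn as `C=CC[N+:6](=[CH2:1])[O-:7].CS(=O)(=O)[C:8](C)=[CH2:5]>>C=CC[N:6]1[CH2:1][CH2:5][C@@:8](C)(S(C)(=O)=O)[O:7]1`. C1 is a bare methylene end, double-bonded to N6, and N6 also carries the allyl group and O7. On the alkene, C5 is a second bare methylene end, while C8 carries a methyl group and the methylsulfonyl group. Two bonds form, C1-C5 and O7-C8, and the product holds a ring of five atoms: N6, C1, C5, C8 and O7.

The step drawn here, read from left to right, is a 1,3-dipolar cycloaddition of a nitrone to an alkene.

What should this cost, judged from the structures alone? The forecaster reasoned that the sulfonyl group should activate the alkene and lower the barrier. It expected the two substituents on C8 and the quaternary carbon built there to offset part of that gain. And what should the step release? The forecaster expected a strongly downhill reaction. It thought the lost stabilisation of the dipole and the new quaternary carbon should trim the release. It reasoned that the two new bonds should still dominate.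

Before any barrier means anything, one has to ask what is being quoted. Energies are given in electronic energy at ωB97M-V/def2-TZVP//B3LYP-D3(BJ)/def2-SVP in the gas phase and a barrier is counted from the separated molecules, unless something else is named. On that convention the saddle point stands at a barrier of 5.0 kcal/mol at ωB97M-V/def2-TZVP//B3LYP-D3(BJ)/def2-SVP in the gas phase, in electronic energy, above the separated molecules. The blind forecast of 15.0 kcal/mol for the barrier in electronic energy above the separated molecules at ωB97M-V/def2-TZVP//B3LYP-D3(BJ)/def2-SVP in the gas phase lies 10.0 kcal/mol over the calculated value.

Is that bare electronic figure the one to trust? Each further kind of energy has to be checked in turn. The first correction brings a barrier of 6.7 kcal/mol at ωB97M-V/def2-TZVP//B3LYP-D3(BJ)/def2-SVP in the gas phase, in electronic energy with zero-point energy, above the separated molecules.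

The enthalpy of activation is the heat content of the saddle point minus that of the starting molecules, with the energy of their vibrations and other motions included. For this step the figure is a barrier of 6.1 kcal/mol at ωB97M-V/def2-TZVP//B3LYP-D3(BJ)/def2-SVP in the gas phase, in enthalpy, above the separated molecules.

What does free energy say? The calculation places the saddle point at a barrier of 20.2 kcal/mol at ωB97M-V/def2-TZVP//B3LYP-D3(BJ)/def2-SVP in the gas phase, in free energy (harmonic, 1 atm), above the separated molecules. Does the treatment of the soft vibrations matter? That treatment yields a barrier of 20.7 kcal/mol at ωB97M-V/def2-TZVP//B3LYP-D3(BJ)/def2-SVP in the gas phase, in free energy (low modes after Grimme, 1 atm), above the separated molecules. And the standard state? The change of standard state yields a barrier of 18.3 kcal/mol at ωB97M-V/def2-TZVP//B3LYP-D3(BJ)/def2-SVP in the gas phase, in free energy (harmonic, 1 M), above the separated molecules. With both choices made, the figure reads as a barrier of 18.8 kcal/mol at ωB97M-V/def2-TZVP//B3LYP-D3(BJ)/def2-SVP in the gas phase, in free energy (low modes after Grimme, 1 M), above the separated molecules.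

One question remains: from where is the count taken? The two partners also form a complex, and that minimum is a zero of its own. From this zero the saddle point stands at a barrier of 14.6 kcal/mol at ωB97M-V/def2-TZVP//B3LYP-D3(BJ)/def2-SVP in the gas phase, in electronic energy, above the complex of the two partners. How far apart do the two zeros lie? Counted from the complex of the two partners the barrier in electronic energy at B3LYP-D3(BJ)/def2-SVP in the gas phase is 14.7 kcal/mol higher than counted from the separated molecules. Keep basis-set superposition in mind: with a double-zeta basis, partners that sit close use each other's basis functions, so the complex and the saddle point both come out a few kcal/mol too low relative to the separated molecules.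

Where does the step lead? The path ends with a reaction energy of -30.2 kcal/mol at ωB97M-V/def2-TZVP//B3LYP-D3(BJ)/def2-SVP in the gas phase, in electronic energy, between the minima at the two ends of the path. The geometry method gives a reaction energy of -25.2 kcal/mol at B3LYP-D3(BJ)/def2-SVP in the gas phase, in electronic energy, between the minima at the two ends of the path. The two sides show a reaction energy of -39.4 kcal/mol at ωB97M-V/def2-TZVP//B3LYP-D3(BJ)/def2-SVP in the gas phase, in electronic energy, between the separate, relaxed molecules of the two sides. The blind forecast of -32.0 kcal/mol for the reaction energy in electronic energy between the separate, relaxed molecules of the two sides at ωB97M-V/def2-TZVP//B3LYP-D3(BJ)/def2-SVP in the gas phase lies 7.4 kcal/mol over the calculated value.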